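What happens when the two reactants in `Fc1ccccc1[C:1]#[N+:3][S-:2].CC(=O)[C:7]#[CH:4]>>CC(=O)[c:7]1[s:2][n:3][c:1](-c2ccccc2F)[cH:4]1` meet, and how high is the barrier of that step?

Start with the bonds. Two new bonds have to be made, C1-C4 and S2-C7, and nothing has to be broken outright. Two other bonds stay in place and change in character: C1-N3 is a triple bond as drawn in `Fc1ccccc1C#[N+][S-]`, C4-C7 is a triple bond as drawn in `C#CC(C)=O`, and both are ring bonds in `CC(=O)c1cc(-c2ccccc2F)ns1`.

Now look at each reactant in turn. The one with the nitrogen and the sulfur is a nitrile sulfide. Its carbon, C1, carries a phenyl ring with a fluorine on the ring carbon next to the point of attachment. N3 bears a formal positive charge and S2 a formal negative charge, so the chain of C1, N3 and S2 has N3 in its middle and C1 and S2 as its two ends. The other reactant is a terminal alkyne: C4 carries a hydrogen and C7 carries the acetyl group.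

Put the two side by side. C1 joins C4 and S2 joins C7, so each end of the chain finds one alkyne carbon. The product is an isothiazole, a five-membered ring of one sulfur, one nitrogen and three carbons. Walk round it: S2 is bonded to N3, N3 to C1, C1 to C4, C4 to C7, and C7 to S2. The fluorinated phenyl ring stays on C1, the hydrogen on C4 and the acetyl group on C7, so the acetyl group stands on the ring carbon bonded to sulfur. The product as drawn bears no formal charges. C1-C4 and S2-C7 form in the same step.

So how high is the saddle point of this step?

Each number in a solvent rests on single points at the gas-phase geometries, in electronic energy at B3LYP-D3(BJ)/def2-SVP, and is set against the gas phase; the barrier is counted from the complex of the two partners; up to 0.5 kcal/mol counts as about the same.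

For this ring closure the calculation gives a barrier of 14.0 kcal/mol in the gas phase.

Acetonitrile lowers the barrier by 1.2 kcal/mol in the conductor-like model and lowers it by 1.5 kcal/mol in SMD.

Toluene lowers the barrier by 0.6 kcal/mol in the conductor-like model and lowers it by 0.7 kcal/mol in SMD.

Of the two solvents in the conductor-like model, acetonitrile gives the lower barrier, by 0.6 kcal/mol.

The charges are IAO charges.

The labelled atoms are C1, the carbon bearing the phenyl ring; N3, the nitrogen; S2, the sulfur; C4, the alkyne carbon bearing the hydrogen; and C7, the alkyne carbon bearing the acetyl group; at them C1-C4 and S2-C7 form, while C1-N3 and C4-C7 go from triple bonds as drawn to ring bonds.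

The labelled atoms bear about as much charge, whatever its sign, at the transition state as at the reactant end of the path.

Take 100 steps computed alike whose labelled atoms bear about as much charge, signs aside, at the transition state: acetonitrile in the conductor-like model lowers the barrier in 48 of them, leaves it about the same in 35 and raises it in 17; this step is among the 48 with the lower barrier; in SMD acetonitrile lowers this step's barrier.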